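The forecaster could see the two reactants, `C=[C:2](C)[NH:4][C:9](C)=[CH2:5]` and `[H][H]`, the two products, `C=[CH:2]C` and `C[C:9]([CH3:5])=[NH:4]`, and the list of bonds that change; it could see no energy, no distance and no bond order. The drawn structures say the following. C2-Ha forms and C5-Hb forms, Hb-Ha breaks and N4-C2 breaks. C5-C9 drops to a single bond, and C9-N4 rises to a double bond. The reacting atoms Ha, Hb, C5, C9, N4 and C2 make up a ring of six atoms at the saddle point.

From these structures the forecaster reasoned toward a barrier. It reasoned that the bond between the two hydrogen atoms is very strong and that the single bond from nitrogen to carbon would also have to be stretched. The forecaster thought that the lone pair on nitrogen would push electron density onto C5, and it thought that this would help the delivery of Hb somewhat. The emerging double bond from nitrogen to carbon was expected to stabilise the departing fragment. The forecaster concluded that the climb would remain a demanding one for a thermal process.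

On the look of the transition state the forecaster argued from two opposed considerations. It expected the step to release energy, since two new bonds from carbon to hydrogen and a double bond from carbon to nitrogen would replace the bonds given up. The forecaster judged that this would pull the transition state toward the reactant side, while it thought that the dihydrogen bond would have to lengthen considerably. Weighing the two, the forecaster pictured a central transition state. It expected C5-Hb to be partly made there and N4-C2 to be clearly stretched but not cut.

The geometry of the saddle point comes next. The calculation gives 1.48 Å for C2-Ha and 1.28 Å for C5-Hb and 1.18 Å for Hb-Ha and 1.47 Å for N4-C2 at the transition state. For what follows, the charges are IAO charges and the bond orders are of Wiberg's kind, in the IAO basis, at B3LYP-D3(BJ)/def2-SVP on the data set's geometries. On the two bonds that break: the bond order of Hb-Ha at the transition state, 0.29, is smaller than that of N4-C2, 0.96. On the two bonds that form: the bond order of C5-Hb at the transition state, 0.59, is larger than that of C2-Ha, 0.43. The shares of change can be set side by side: N4-C2 has made 13% of its change in bond order at the transition state, and C2-Ha has made 45% of its change in bond order. The calculation also gives a synchronicity of 0.74 at the transition state, and on average the four forming and breaking bonds stand at 48% of their change in bond order at the transition state.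

The energies need a convention: barriers are counted from the separate reactants, each as the data set optimised it on its own; unless something else is named they are given in electronic energy, in the gas phase, at B3LYP-D3/TZVP. The RGD1 data set reports no path followed from this saddle point at a DFT level; it assigned the saddle point to this reaction with a trained classifier; the energies, at B3LYP-D3/TZVP, are the set's own, and the bond orders and charges are ours, at B3LYP-D3(BJ)/def2-SVP on the set's geometries. The calculation gives a barrier of 61.4 kcal/mol in electronic energy at B3LYP-D3/TZVP in the gas phase (above the separate reactants, each as the data set optimised it on its own). Between the two sides it gives a reaction energy in electronic energy at B3LYP-D3/TZVP in the gas phase (between the molecules of the two sides, each as the data set optimised it on its own) that comes to -17.6 kcal/mol. For the back reaction it gives a reverse barrier in electronic energy at B3LYP-D3/TZVP in the gas phase (above the separate products, each as the data set optimised it on its own) that comes to 79.0 kcal/mol.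

The verdicts can now be taken item by item. On the barrier: the blind forecast of 48.0 kcal/mol for the barrier in electronic energy at B3LYP-D3/TZVP in the gas phase (above the separate reactants, each as the data set optimised it on its own) was 13.4 kcal/mol too low. On the position of the transition state: the blind forecast that the transition state would be central holds: this is a central transition state. On the bond from C5 to the incoming hydrogen: the blind forecast of 1.45 Å for C5-Hb at the transition state was 0.17 Å too long. On the bond from nitrogen to C2: the forecast of 1.95 Å for N4-C2 was 0.48 Å too long.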